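The bonds to be made and broken stand in the labelled reaction `CCS[B:7](SCC)[CH2:9][C:4](C)=[O:6]>>CCS[B:7](SCC)[O:6][C:4](C)=[CH2:9]`: B7-O6 forms and B7-C9 breaks.

The step drawn here, read from left to right, is a 1,3-shift of boron from carbon to oxygen in an alpha-boryl ketone.

What is the reactant? It is an open-chain molecule, with no ring and no formal charge as drawn. Its boron atom, B7, carries three substituents: two ethylthio groups, each attached through its sulfur atom, and the methylene carbon C9. C9 bears two hydrogens and is joined on its other side to the carbonyl carbon C4. C4 carries a methyl group and is double-bonded to the oxygen O6.

Which atoms take part? The four reacting atoms form a chain in the reactant, running from B7 through C9 and C4 to O6. Boron stands at one end of this chain and oxygen at the other, with the two carbons between them.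

Which groups stay where they are? Both ethylthio groups remain on B7, the methyl group remains on C4, and the two hydrogens remain on C9.

What becomes of the two bonds between the chain's carbon and oxygen atoms? Each of them changes its order and remains in place: C9-C4 rises to a double bond, and C4-O6 drops to a single bond.

What is new in the product? It is an isomer of the reactant, still open-chain. B7 now bears O6 as its third substituent, O6 links boron to C4, and C9 has become a methylene end on a carbon-carbon double bond.

Counted from the reactant at its lowest located minimum: electronic energies, gas phase, geometries from B3LYP-D3(BJ)/def2-SVP throughout.

This step's barrier is 25.9 kcal/mol at B3LYP-D3(BJ)/def2-SVP and 22.5 kcal/mol at ωB97M-V/def2-TZVP: it moves by -3.4 kcal/mol.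

Of its class 50 steps are computed alike: for them that move has a median of -1.9 kcal/mol, and eight of ten lie between -2.9 kcal/mol and -0.8 kcal/mol: this step lies under the lower end of that span.

For a next step of this class computed alike: add the class's median to the barrier at B3LYP-D3(BJ)/def2-SVP and allow for 1.1 kcal/mol: in eight of ten or more of these steps the sum lay that near the barrier at ωB97M-V/def2-TZVP.

On this step itself 25.9 kcal/mol with the median added gives 24.0 kcal/mol, 1.5 kcal/mol from the 22.5 kcal/mol at ωB97M-V/def2-TZVP: outside that allowance; with nothing added the two barriers lie 3.4 kcal/mol apart; this step is one of the 50 steps counted.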